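`Cl[C:8]([CH:7]=[CH2:1])=[CH2:2].C/[N:5]=[CH:6]/C1OCCO1`

In the cycloaddition of five dienes with one imine, differing only in the group on C8, what goes along with the barrier?

The drawn structures come first. The chloro member reacts as `Cl[C:8]([CH:7]=[CH2:1])=[CH2:2].C/[N:5]=[CH:6]/C1OCCO1>>C[N:5]1[CH2:2][C:8](Cl)=[CH:7][CH2:1][C@H:6]1C1OCCO1`. The imine `C/[N:5]=[CH:6]/C1OCCO1` is shared by all five members: N5 carries a methyl group, and C6 carries a hydrogen and a dioxolane ring. The diene has two methylene ends, C1 and C2, and two inner carbons, C7 and C8. C1 is double-bonded to C7, C2 is double-bonded to C8, and a single bond joins C7 and C8. The group that varies stands on C8, the atom bonded directly to C2, while C7 lies between that group and C1. Neither N5 nor C6 carries anything that changes from member to member.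

Two bonds form, C1-C6 and C2-N5, and the reacting atoms form a ring of six atoms at the transition state. The product of the chloro member is drawn as `C[N:5]1[CH2:2][C:8](Cl)=[CH:7][CH2:1][C@H:6]1C1OCCO1`. There C7-C8 rises to a double bond, C1-C7 drops to a single bond, C8-C2 drops to a single bond and C6-N5 drops to a single bond. The varied group stays on C8, in the new ring, and N5 ends up bonded to its methyl group, to C2 and to C6.

As drawn, the five dienes fall into two groups. Three put a halogen atom directly on C8: `C=CC(=C)Cl` in the chloro member, `C=CC(=C)Br` in the bromo member and `C=CC(=C)F` in the fluoro member. Two attach the group through a carbon atom: `C=CC(=C)C(F)(F)F` in the trifluoromethyl member, where that carbon bears three fluorine atoms, and `C=CC(=C)C=O` in the formyl member, where it bears a hydrogen and a double bond to oxygen.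

The forecaster judged that C6 would be the electrophilic end of the imine and that C1 would attack it. The forecaster reasoned that a group pushing electron density toward C1 would lower the barrier, and that one pulling density away would raise it. Among the halogens, the forecaster expected the bromo member to give the lowest barrier, then the chloro member, then the fluoro member. The forecaster reasoned, mistakenly, that the heavier halogens would release density more effectively relative to their inductive pull; in fact fluorine is the best lone-pair donor of the three, even relative to its pull. Strong inductive withdrawal was thought to largely cancel the lone-pair donation of fluorine. The forecaster expected the formyl member to lie above the halogens in the mistaken belief that conjugation would drain density from C1; in this diene it drains density from C2, and C1 is only cross-conjugated with the formyl group. The trifluoromethyl group should withdraw purely inductively with no conjugative compensation, and the forecaster expected it to give the highest barrier of the five.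

Energies now enter. The level is ωB97M-V/def2-TZVP//B3LYP-D3(BJ)/def2-SVP in the gas phase, the energies are given in electronic energy and a barrier is counted from the separated molecules, unless something else is named. On to the sequence of the five barriers. The blind forecast that the barriers would rise in the order the bromo member, the chloro member, the fluoro member, the formyl member and the trifluoromethyl member does not hold: in rising order of the barrier in electronic energy above the separated molecules at ωB97M-V/def2-TZVP//B3LYP-D3(BJ)/def2-SVP in the gas phase: the formyl member, 13.4 kcal/mol; the trifluoromethyl member, 17.0 kcal/mol; the bromo member, 20.4 kcal/mol, and the chloro member, 20.8 kcal/mol, about the same; the fluoro member, 23.1 kcal/mol. The spread of the series comes to a range of 9.7 kcal/mol between the lowest and the highest value of the barrier in electronic energy above the separated molecules at ωB97M-V/def2-TZVP//B3LYP-D3(BJ)/def2-SVP in the gas phase in the series. Beside it stands a range of 9.5 kcal/mol between the lowest and the highest value of the barrier in electronic energy above the separated molecules at B3LYP-D3(BJ)/def2-SVP in the gas phase in the series.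

Now the reaction energies of the five members. In rising order of the reaction energy in electronic energy between the separate, relaxed molecules of the two sides at ωB97M-V/def2-TZVP//B3LYP-D3(BJ)/def2-SVP in the gas phase: the formyl member, -40.4 kcal/mol; the trifluoromethyl member, -39.1 kcal/mol; the bromo member, -37.2 kcal/mol, and the chloro member, -36.9 kcal/mol, about the same; the fluoro member, -34.8 kcal/mol. Does the reaction energy go along with the barrier here?

Among the five members, in every pair that differs in both, the lower barrier in electronic energy above the separated molecules at ωB97M-V/def2-TZVP//B3LYP-D3(BJ)/def2-SVP in the gas phase goes with the lower reaction energy between the separate, relaxed molecules of the two sides.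

The next quantity is the length of C1-C6 at the transition state. In rising order of the length of C1-C6 at the transition state: the fluoro member, 2.26 Å; the chloro member, 2.30 Å, and the bromo member, 2.31 Å, about the same; the trifluoromethyl member, 2.41 Å; the formyl member, 2.79 Å. Does this distance go along with the barrier?

Among the five members, in every pair that differs in both, the lower barrier in electronic energy above the separated molecules at ωB97M-V/def2-TZVP//B3LYP-D3(BJ)/def2-SVP in the gas phase goes with the longer C1-C6 distance at the transition state.

The other new bond is C2-N5, measured at the same point. In rising order of the length of C2-N5 at the transition state: the formyl member, 1.92 Å; the trifluoromethyl member, 1.96 Å; the bromo member, 2.02 Å, and the chloro member, 2.03 Å, and the fluoro member, 2.05 Å, about the same. And does this distance go along with the barrier?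

Among the five members, in every pair that differs in both, the lower barrier in electronic energy above the separated molecules at ωB97M-V/def2-TZVP//B3LYP-D3(BJ)/def2-SVP in the gas phase goes with the shorter C2-N5 distance at the transition state; in two further pairs the barrier differs though that distance does not.

Bond progress and charges remain to be read. The bond orders are of Wiberg's kind, in the IAO basis and the charges are IAO charges, at B3LYP-D3(BJ)/def2-SVP. The transition state is early in all five members. The formyl member adds a fact of its own. At the transition state of the formyl member, C1-C6 is less advanced than C2-N5. In the formyl member the calculation places a charge of -0.34 e on C1 at the transition state of the formyl member, a charge of -0.14 e on C2 and a charge of -0.17 e on N5. The optimised structure of the trifluoromethyl member carries a charge of -0.32 e on C1 at the transition state of the trifluoromethyl member, a charge of -0.17 e on C2 and a charge of -0.22 e on N5. The fluoro member, for its part, holds a charge of -0.30 e on C1 at the transition state of the fluoro member, a charge of -0.23 e on C2 and a charge of -0.25 e on N5.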